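`CC[NH+:8](CC)[BH3-:4].C[N:9]=[CH2:7]`

How high is the barrier of the step below, and how far does that number differ from level to level?

On the left, N8 carries two ethyl groups, the hydrogen H8 and the boron B4, and B4 carries H4 beside two other hydrogens. N8 is drawn with a positive formal charge and B4 with a negative one. In the partner, N9 carries a methyl group and is double-bonded to C7, a methylene end. The step as drawn is `CC[NH+:8](CC)[BH3-:4].C[N:9]=[CH2:7]>>CC[N:8](CC)[BH2:4].C[NH:9][CH3:7]`. As drawn, from left to right, this step is a transfer of two hydrogens from an amine borane to an imine.

Reading the two sides, H8-N8 breaks and H8-N9 forms, while B4-H4 breaks and H4-C7 forms. C7-N9 drops to a single bond. On the right, N8 keeps both ethyl groups and its link to B4, and B4 bears two hydrogens. N9 bears the former H8, the methyl group and C7, and C7 now bears the former H4.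

The saddle point and the minima on both sides were optimised at B3LYP-D3(BJ)/def2-SVP, and every other level here is a single point on those geometries. How high is the barrier at the level of the optimisation? What does each other level give for it, and what reaction energy stands beside each barrier?

Unless something else is named, an energy here is an electronic energy at B3LYP-D3(BJ)/def2-SVP in the gas phase and a barrier is counted from the separated molecules. The calculation gives a 6.0 kcal/mol barrier above the separated molecules, in electronic energy at B3LYP-D3(BJ)/def2-SVP in the gas phase. For the two sides of the step it has a -28.8 kcal/mol reaction energy between the separate, relaxed molecules of the two sides, in electronic energy at B3LYP-D3(BJ)/def2-SVP in the gas phase.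

A change of basis set comes next, and it brings a 10.9 kcal/mol barrier above the separated molecules, in electronic energy at B3LYP-D3(BJ)/def2-TZVP//B3LYP-D3(BJ)/def2-SVP in the gas phase. From B3LYP-D3(BJ)/def2-SVP to B3LYP-D3(BJ)/def2-TZVP//B3LYP-D3(BJ)/def2-SVP the barrier, counted from the separated molecules, rises by 4.9 kcal/mol; both barriers are in electronic energy in the gas phase. Beside that barrier stands a -27.4 kcal/mol reaction energy between the separate, relaxed molecules of the two sides, in electronic energy at B3LYP-D3(BJ)/def2-TZVP//B3LYP-D3(BJ)/def2-SVP in the gas phase.

A second functional follows, with the basis set of the optimisation, and its single point yields a 3.1 kcal/mol barrier above the separated molecules, in electronic energy at PBE0-D3(BJ)/def2-SVP//B3LYP-D3(BJ)/def2-SVP in the gas phase. From B3LYP-D3(BJ)/def2-SVP to PBE0-D3(BJ)/def2-SVP//B3LYP-D3(BJ)/def2-SVP the barrier, counted from the separated molecules, falls by 2.9 kcal/mol; both barriers are in electronic energy in the gas phase. The two sides of the step are then separated by a -29.9 kcal/mol reaction energy between the separate, relaxed molecules of the two sides, in electronic energy at PBE0-D3(BJ)/def2-SVP//B3LYP-D3(BJ)/def2-SVP in the gas phase.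

This second functional, paired with the second basis set, gives a 7.3 kcal/mol barrier above the separated molecules, in electronic energy at PBE0-D3(BJ)/def2-TZVP//B3LYP-D3(BJ)/def2-SVP in the gas phase. From B3LYP-D3(BJ)/def2-SVP to PBE0-D3(BJ)/def2-TZVP//B3LYP-D3(BJ)/def2-SVP the barrier, counted from the separated molecules, rises by 1.3 kcal/mol; both barriers are in electronic energy in the gas phase. The reaction comes out there with a -28.3 kcal/mol reaction energy between the separate, relaxed molecules of the two sides, in electronic energy at PBE0-D3(BJ)/def2-TZVP//B3LYP-D3(BJ)/def2-SVP in the gas phase.

The remaining level, a third functional with the second basis set, has a 12.6 kcal/mol barrier above the separated molecules, in electronic energy at ωB97X-D/def2-TZVP//B3LYP-D3(BJ)/def2-SVP in the gas phase. From B3LYP-D3(BJ)/def2-SVP to ωB97X-D/def2-TZVP//B3LYP-D3(BJ)/def2-SVP the barrier, counted from the separated molecules, rises by 6.6 kcal/mol; both barriers are in electronic energy in the gas phase. For the reaction this level has a -28.4 kcal/mol reaction energy between the separate, relaxed molecules of the two sides, in electronic energy at ωB97X-D/def2-TZVP//B3LYP-D3(BJ)/def2-SVP in the gas phase.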